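How far along the path from reactants to product does the saddle point of this step lie, and where does that put it among the steps of its class?

Let us begin at the reactant end of the path, where no bond has started to change, and take the reaction as drawn: `O=Cc1cccc([C:9]#[N+:1][S-:6])c1.CO[CH:3]=[CH2:4]>>CO[C@@H:3]1[S:6][N:1]=[C:9](c2cccc(C=O)c2)[CH2:4]1`.

The step drawn here, read from left to right, is a 1,3-dipolar cycloaddition of a nitrile sulfide to an alkene.

Take the two molecules in turn. The nitrile sulfide `O=Cc1cccc([C:9]#[N+:1][S-:6])c1` has a reacting chain of three atoms: C9, N1 and S6. C9 is triply bonded to N1, and N1 is singly bonded to S6. As drawn, N1 carries a formal positive charge and S6 a formal negative charge. C9 bears a benzene ring, and S6 bears no substituent. That benzene ring also carries a formyl group, meta to C9: one ring carbon stands between the two ring carbons that hold the substituents.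

The alkene `[CH2:4]=[CH:3]OC` is the partner. Its double bond joins C3 and C4. C3 bears a methoxy group, attached through oxygen, and one hydrogen. C4 is a methylene end, with two hydrogens and no other group.

Now read across the arrow. Two bonds form between the partners. C9-C4 forms, joining the carbon that bears the benzene ring to the methylene end. S6-C3 forms, joining the sulfur to the carbon that bears the methoxy group. Within the nitrile sulfide, C9-N1 drops to a double bond. Within the alkene, C4-C3 drops to a single bond. The sulfur stays bonded to the nitrogen throughout, and the formal charges are gone from the drawn product.

That product, `CO[C@H:3]1[CH2:4][C:9](c2cccc(C=O)c2)=[N:1][S:6]1`, contains a five-membered ring made of C3, S6, N1, C9 and C4. In it, C3 holds the methoxy group and is bonded to S6. C4 is now a ring methylene between C3 and C9. C9 keeps the benzene ring, and the formyl group on that ring is the same on both sides of the arrow.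

How far a bond has come means the share that it has made of its change in Wiberg bond order between the path's two ends; energies are electronic, at B3LYP-D3(BJ)/def2-SVP, in the gas phase, counted from the complex of the two partners.

10.6 kcal/mol is the barrier, -36.6 kcal/mol the reaction energy.

At the saddle point C9-C4 measures 2.25 Å (bond order 0.28) and S6-C3 measures 3.05 Å (bond order 0.16).

On the mean the two forming bonds have come 22% of their way at the saddle point; the 410 steps of its class computed alike show a median of 27%, eight of ten between 22% and 32%: this step lies at the lower edge of that span, within a point of its end.

Of these steps the half with a reaction energy of -33.6 kcal/mol or under has its saddle points at a median of 26%, the other half at 29%: in this class the bonds have come less far at the saddle points of the more downhill steps; this step is of the more downhill half.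

The 87 classes computed alike, cut in three by their median reaction energies: in the most downhill third (-107.9 kcal/mol to -31.5 kcal/mol) the classes' saddle points lie at a median of 27%, in the middle third at 39%, in the third at the uphill end (-9.5 kcal/mol to +39.7 kcal/mol) at 51%; this step's class, at -33.6 kcal/mol, is of the first third; for related steps textbooks know this direction, the more downhill the earlier the saddle point, as the Hammond postulate.

In this step's class the bonds have come within 5 points of the class's median in eight of ten or more of the steps: so much to allow for on a next step of the class; less far the more downhill that next step is. B3LYP-D3(BJ)/def2-SVP puts this step's reaction energy too high: on the same geometries ωB97M-V/def2-TZVP gives -46.9 kcal/mol. At ωB97M-V/def2-TZVP the median reaction energy for this step's class would be about -44 kcal/mol in place of -33.6 kcal/mol.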